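A: The sulfonyl group on the piperidine nitrogen, the ethylene link to the aryl ring, the amino and methyl groups on that aryl ring, and the spiro carbon shared by the piperidine and the imidazolinone all stay as drawn on both sides of this step.

B: Here is the whole molecule. `Cc1cc(N)cc(C)c1CCS(=O)(=O)N1CCC2(CC1)N=[C:1]([C@@H:7]1[CH2:4][CH2:2][C@@H:8]([CH3:3])[CH2:5][CH2:6]1)NC2=O`

A: The moving part is the ring C7-C6-C5-C8-C2-C4. No bond forms or breaks: this is a cyclohexane ring moving out of its chair.

B: C4 and C6 flank C7, and C2 and C5 flank C8. C7 carries C1, the imidazolinone carbon between the ring nitrogens, and directly across the ring C8 carries the methyl C3. C1 on C7 is equatorial and C3 on C8 is equatorial in the starting chair.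

A: The energies and geometries were obtained with OrbMol v2, a neural network potential.

B: The forecaster saw only the drawing and the motion, and reasoned that the starting chair was relaxed, leaving a cost close to that of the parent ring. It took the main part of the barrier to be torsional strain, as one end of the ring flattened and several torsions passed near eclipsing. It gave the substituents little weight: the methyl on C8 was small, and the flat C1 could turn its thin face toward the hydrogens on C4 and C6. It allowed a slight rise if the flattening fell at a substituted carbon, though the path could favour the less hindered side. In the twist-boat it placed both groups in roomy pseudo-equatorial positions away from flagpole contacts, leaving the end about as high as in bare cyclohexane through residual eclipsing. It judged the sulfonyl, aryl and spiro piperidine portions too distant to matter beyond small dispersion changes, with the amidine-like unit intact throughout.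

A: Now the calculation. The two minima are a chair and a twist-boat. The ring's puckering amplitude moves from 0.57 Å through 0.59 Å at the top to 0.77 Å.

B: Barriers start from the starting minimum, in gas-phase electronic energy.

A: The path takes a climb of 11.4 kcal/mol to the saddle point. The path was traced from one starting conformer. The guess for the barrier, 10.8 kcal/mol, was 0.6 kcal/mol too low.

B: The second minimum sits 5.3 kcal/mol above the first. On end minus start the forecaster gave 5.9 kcal/mol, which is 0.6 kcal/mol too high.

A: The potential stands in for ωB97M-V with def2-TZVPD.

B: The twist-boat faces 6.1 kcal/mol for the reverse step.

A: The inverted chair lies beyond this step and was not computed.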